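The cyanomethyl member: `C[C:3](C)=[N+:8](CC#N)[B-:6](F)(F)[CH2:9][CH:1]=[CH2:4]>>C[C:3](C)([CH2:4][CH:1]=[CH2:9])[N:8](CC#N)[B:6](F)F`. The cyclopropyl member: `C[C:3](C)=[N+:8](C1CC1)[B-:6](F)(F)[CH2:9][CH:1]=[CH2:4]>>C[C:3](C)([CH2:4][CH:1]=[CH2:9])[N:8](C1CC1)[B:6](F)F`.

The two reactions shown share their class: either one, taken from left to right as drawn, is a transfer of the allyl group from boron to the imine carbon within the adduct of an allylborane with an imine, over a ring of six, giving an aminoborane.

Same in both members: the left-hand side is an adduct with N8 bonded to B6, N8 carrying the positive formal charge and B6 the negative one. B6 bears two fluorines and an allyl group attached through C9, with C1 between C9 and the terminal C4, and C4-C1 is drawn double. N8 is double-bonded to C3, and C3 bears two methyl groups. The right-hand side is a neutral aminoborane, with the allyl group now on C3 through C4. New on the right: the C4-C3 bond. Gone: the C9-B6 bond. C1-C9 rises to a double bond, C4-C1 drops to a single bond, and N8-C3 drops to a single bond. The formal charges on N8 and B6 are gone as well. The one group changed is the substituent on N8: cyanomethyl in the cyanomethyl member, cyclopropyl in the cyclopropyl member. On both sides of each reaction it sits directly on N8, an atom whose bonds change. In the cyanomethyl member a methylene joins N8 to the cyano group; in the cyclopropyl member a carbon of the three-membered ring is bonded to N8.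

The structures of reactants and products were optimised once, in the gas phase, and both media use them; a reaction energy is, for both members, the difference between the reactant and the product, each at its lowest located minimum, left-hand side subtracted from right-hand side; which member has the lower, that is the more negative, reaction energy is said only for differences above 1.0 kcal/mol; the reaction energies compared are electronic ones, from the single level B3LYP-D3(BJ)/def2-SVP. For the reaction energy in the gas phase the calculation returns -16.2 kcal/mol for the cyanomethyl member and -15.4 kcal/mol for the cyclopropyl member; with a difference of 0.8 kcal/mol no lower member is named. Taken in a conductor-like polarizable continuum model of toluene, the reaction energy is -13.0 kcal/mol in the cyanomethyl member's case and -11.9 kcal/mol in the cyclopropyl member's: a difference of 1.1 kcal/mol, and the cyanomethyl member lies lower. Subtracting the cyanomethyl member's reaction energy from the cyclopropyl member's gives the energy of a formal exchange: the cyclopropyl member's reaction forwards, the cyanomethyl member's backwards. The shifts from the gas phase to the conductor-like model of toluene are +3.2 kcal/mol (the cyanomethyl member) and +3.5 kcal/mol (the cyclopropyl member); that takes the difference from +0.8 kcal/mol to +1.1 kcal/mol: a change of 0.3 kcal/mol. From 134 reactions of this class 182 pairs were formed and counted: a reaction energy shifts by 3.0 kcal/mol in the median, a difference by 0.3 kcal/mol (sizes only); eight in ten differences change by 0.6 kcal/mol at most; for the 102 pairs that can be ranked in the gas phase, the ranking in the conductor-like model of toluene is the same in 95, reversed in none and too close to call in 7; the pairs counted for the class include this pair. If a pair is a new one of this class, take the difference as it stands in the gas phase and use that value in the conductor-like model of toluene: eight pairs out of ten stay within 0.6 kcal/mol; the ranking is kept in 95 of 102 ranked pairs; single reaction energies are shifted at least twice as much, 3.0 kcal/mol against 0.3 kcal/mol in the median; the accuracy of the continuum model is not what these counts test. For this pair the rule is off by 0.3 kcal/mol, a miss within the 0.6 kcal/mol that covers eight pairs in ten; and a ranking is possible in the conductor-like model of toluene (the cyanomethyl member lower) but not in the gas phase.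

How often such an estimate holds was counted on some computed cases of the class; for further cases it may hold less often.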